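In the sulfine `C/[CH:1]=[S+:4]/[O-:8]`, C1 bears a methyl group and one hydrogen and is double-bonded to S4, which carries a formal positive charge, while the terminal oxygen O8 carries a formal negative one. The alkyne `COC(=O)[C:7]#[C:5]C(F)(F)F` has an ester group on C7 and a trifluoromethyl group on C5. Written with labels on the reacting atoms, the step is `C/[CH:1]=[S+:4]/[O-:8].COC(=O)[C:7]#[C:5]C(F)(F)F>>COC(=O)[C:7]1=[C:5](C(F)(F)F)[O:8][S:4][C@H:1]1C`. The step drawn here, read from left to right, is a 1,3-dipolar cycloaddition of a sulfine (a thiocarbonyl oxide) to an alkyne. The product `COC(=O)[C:7]1=[C:5](C(F)(F)F)[O:8][S:4][C@H:1]1C` holds a ring of five atoms: C1, C7, C5, O8 and S4. Two bonds form, C1-C7 and O8-C5. C1-S4 drops to a single bond, and C7-C5 drops to a double bond.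

From the structures one would expect a polar, asynchronous transition state with the carbon-carbon bond more advanced. The forecaster reasoned that the two electron-withdrawing groups on the alkyne would lower the barrier. The forecaster judged sulfines to be less reactive dipoles that should resist this push. The forecaster reasoned that trading a triple bond and a carbon-sulfur double bond for two new sigma bonds should make the step exothermic. It expected the lost delocalisation of the dipole and the weak ring sulfur-oxygen bond to temper this.

Energies are given in electronic energy at ωB97M-V/def2-TZVP//B3LYP-D3(BJ)/def2-SVP in the gas phase, unless something else is named, and a barrier is counted from the separated molecules. The calculation finds a 12.7 kcal/mol barrier in electronic energy above the separated molecules at ωB97M-V/def2-TZVP//B3LYP-D3(BJ)/def2-SVP in the gas phase. As to the height of the saddle point, the blind forecast of 17.0 kcal/mol for the barrier in electronic energy above the separated molecules at ωB97M-V/def2-TZVP//B3LYP-D3(BJ)/def2-SVP in the gas phase lies 4.3 kcal/mol over the calculated value.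

The same saddle point can be quoted in other kinds of energy. Next on the ladder stands a 13.6 kcal/mol barrier in electronic energy with zero-point energy above the separated molecules at ωB97M-V/def2-TZVP//B3LYP-D3(BJ)/def2-SVP in the gas phase. Then comes a 13.1 kcal/mol barrier in enthalpy above the separated molecules at ωB97M-V/def2-TZVP//B3LYP-D3(BJ)/def2-SVP in the gas phase. The ladder continues with a 28.0 kcal/mol barrier in free energy (harmonic, 1 atm) above the separated molecules at ωB97M-V/def2-TZVP//B3LYP-D3(BJ)/def2-SVP in the gas phase. The treatment of low modes after Grimme gives each vibration an entropy between that of a harmonic oscillator and that of a free rotor, closer to the rotor the softer the vibration, while zero-point energy and enthalpy stay harmonic. This treatment yields a 27.9 kcal/mol barrier in free energy (low modes after Grimme, 1 atm) above the separated molecules at ωB97M-V/def2-TZVP//B3LYP-D3(BJ)/def2-SVP in the gas phase. A change of standard state gives a 26.1 kcal/mol barrier in free energy (harmonic, 1 M) above the separated molecules at ωB97M-V/def2-TZVP//B3LYP-D3(BJ)/def2-SVP in the gas phase. With the Grimme treatment, the same change gives a 26.0 kcal/mol barrier in free energy (low modes after Grimme, 1 M) above the separated molecules at ωB97M-V/def2-TZVP//B3LYP-D3(BJ)/def2-SVP in the gas phase.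

The count can also start elsewhere, at the minimum that the two partners form on meeting. From that zero the calculation has an 18.4 kcal/mol barrier in electronic energy above the complex of the two partners at ωB97M-V/def2-TZVP//B3LYP-D3(BJ)/def2-SVP in the gas phase. The same zero carries a 21.1 kcal/mol barrier in free energy (harmonic, 1 atm) above the complex of the two partners at ωB97M-V/def2-TZVP//B3LYP-D3(BJ)/def2-SVP in the gas phase. With the low modes treated as above, it carries a 20.1 kcal/mol barrier in free energy (low modes after Grimme, 1 atm) above the complex of the two partners at ωB97M-V/def2-TZVP//B3LYP-D3(BJ)/def2-SVP in the gas phase.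

The path ends at the ring. The step has a reaction energy of -54.1 kcal/mol in electronic energy between the minima at the two ends of the path at ωB97M-V/def2-TZVP//B3LYP-D3(BJ)/def2-SVP in the gas phase. The step also has a reaction energy of -63.6 kcal/mol in electronic energy between the minima at the two ends of the path at B3LYP-D3(BJ)/def2-SVP in the gas phase. The calculation further gives a reaction energy of -59.7 kcal/mol in electronic energy between the separate, relaxed molecules of the two sides at ωB97M-V/def2-TZVP//B3LYP-D3(BJ)/def2-SVP in the gas phase. The blind forecast of -38.0 kcal/mol for the reaction energy in electronic energy between the separate, relaxed molecules of the two sides at ωB97M-V/def2-TZVP//B3LYP-D3(BJ)/def2-SVP in the gas phase lies 21.7 kcal/mol over the calculated value.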